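Let us stay with the drawings for a while and leave energies aside. The azide `C=C[N:4]=[N+:7]=[N-:8]` has a vinyl group on N4, and N8 at its other end carries nothing, with N7 in the middle of the chain. The alkyne `CC(C)OC[C:2]#[CH:3]` has a hydrogen on C3, and on C2 a methylene group that leads through an ether oxygen to an isopropyl group.

Both ends of the azide must find a carbon, and there are two ways to pair them. On the substituted carbon at substituted nitrogen path, `C=C[N:4]=[N+:7]=[N-:8].CC(C)OC[C:2]#[CH:3]>>C=C[n:4]1[n:7][n:8][cH:3][c:2]1COC(C)C`, N4-C2 and N8-C3 form. On the substituted carbon at terminal nitrogen path, `C=C[N:4]=[N+:7]=[N-:8].CC(C)OC[C:2]#[CH:3]>>C=C[n:4]1[n:7][n:8][c:2](COC(C)C)[cH:3]1`, N4-C3 and N8-C2 form. Two bonds form on each path, and the paths differ only in which nitrogen meets which carbon. Each product holds a five-membered ring of three nitrogens and two carbons. In `C=Cn1nncc1COC(C)C` the vinyl group and the methylene group stand on neighbouring ring atoms, and in `C=Cn1cc(COC(C)C)nn1` one ring carbon stands between them.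

What should the drawings alone lead us to? The forecaster reasoned that the ether group would be mildly withdrawing through the sigma framework. That should leave C3 as the slightly more electrophilic end of the alkyne. The forecaster reasoned that N4 would be the more nucleophilic end of the azide and N8 the more electrophilic one. The better match should then pair N4 with C3 and N8 with C2. The forecaster thought that the methylene group beside the vinyl group on N4 would cost something, while the same group beside the bare N8 would cost nothing. The forecaster judged that each of these effects would be weak. The forecaster expected that the substituted carbon at terminal nitrogen path would have the lower barrier by a small margin.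

Unless something else is named, an energy here is an electronic energy at ωB97M-V/def2-TZVP on geometries from B3LYP-D3(BJ)/def2-SVP in the gas phase and a barrier is counted from the separated molecules. The blind forecast that the substituted carbon at terminal nitrogen path would have the lower barrier does not hold: the barrier in electronic energy above the separated molecules at ωB97M-V/def2-TZVP//B3LYP-D3(BJ)/def2-SVP in the gas phase on the substituted carbon at substituted nitrogen path, 18.0 kcal/mol, is lower than that on the substituted carbon at terminal nitrogen path, 19.2 kcal/mol. The blind forecast of 1.2 kcal/mol for the gap by which the substituted carbon at terminal nitrogen path would lie below the other, both barriers taken in electronic energy above the separated molecules at ωB97M-V/def2-TZVP//B3LYP-D3(BJ)/def2-SVP in the gas phase, came out 2.4 kcal/mol too large.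

Let us now follow each path to its transition state. Bond orders are Wiberg bond orders in the IAO basis, at B3LYP-D3(BJ)/def2-SVP. We begin with the pair N4-C2 and N8-C3. N4-C2 at the transition state of the substituted carbon at substituted nitrogen path, 2.22 Å, is longer than N8-C3, 2.14 Å. Their progress comes next: N4-C2 has covered 20% of the way to its product bond order at the transition state of the substituted carbon at substituted nitrogen path, and N8-C3 has covered 24% of the way to its product bond order. N8-C3 and N4-C2 are about equally far along at the transition state of the substituted carbon at substituted nitrogen path.

The pair N4-C3 and N8-C2 gets the same questions. N8-C2 at the transition state of the substituted carbon at terminal nitrogen path, 2.16 Å, is shorter than N4-C3, 2.21 Å. On progress, N4-C3 has covered 22% of the way to its product bond order at the transition state of the substituted carbon at terminal nitrogen path, and N8-C2 has covered 22% of the way to its product bond order. At the transition state of the substituted carbon at terminal nitrogen path, N8-C2 and N4-C3 are about equally far along. As for the place of the saddle point along the way, the transition state is early in both paths.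

Now we set the two saddle points on their common zero. The barrier in electronic energy above the separated molecules at ωB97M-V/def2-TZVP//B3LYP-D3(BJ)/def2-SVP in the gas phase of the substituted carbon at terminal nitrogen path lies 1.2 kcal/mol above that of the substituted carbon at substituted nitrogen path. The substituted carbon at substituted nitrogen path is favoured over the substituted carbon at terminal nitrogen path, of the paths computed.

And what of the two products? The reaction energy in electronic energy between the separate, relaxed molecules of the two sides at ωB97M-V/def2-TZVP//B3LYP-D3(BJ)/def2-SVP in the gas phase on the substituted carbon at substituted nitrogen path, -74.0 kcal/mol, and that on the substituted carbon at terminal nitrogen path, -73.9 kcal/mol, are about the same.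

One more look at the same pair of saddle points, this time with the method that gave us the geometries: the barrier in electronic energy above the separated molecules at B3LYP-D3(BJ)/def2-SVP in the gas phase on the substituted carbon at substituted nitrogen path, 10.4 kcal/mol, is lower than that on the substituted carbon at terminal nitrogen path, 12.8 kcal/mol.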